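Notes to self on one step, starting from what sits where: `C1CC1[C:8]#[CH:5].C[BH:9]C>>C[B:9](C)/[CH:5]=[CH:8]/C1CC1`. On the alkyne, C8 carries the cyclopropyl ring and C5 is the terminal carbon with its own hydrogen. On the boron partner, B9 carries two methyl groups and H9. The right side has B9 on C5 and the former H9 on C8, with the cyclopropyl ring still on C8 and both methyl groups still on B9. Three bonds to track: C5-B9 forms, C8-H9 forms, B9-H9 breaks.

The step drawn here, read from left to right, is a hydroboration of an alkyne by a free monomeric borane, boron and hydrogen adding to one side over four centres.

The forecaster reasoned that the empty orbital on B9 would act as the electrophile and would reach for the terminal carbon C5. The forecaster thought that the two methyl groups would temper the Lewis acidity of B9 and push the barrier up, but that the alkyne would still keep the step fast. The forecaster reasoned that the boron-carbon contact would develop first, and that H9 would leave B9 and swing toward C8 only once that contact had shortened. The transition state should then show an advanced C5-B9 contact with the hydrogen still on boron, and it should count as early. The forecaster argued that the hydrogen transfer would finish in the descent. The path should then run in two stages through one saddle.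

Now the calculation: unless something else is named, an energy here is an electronic energy at B3LYP-D3(BJ)/def2-SVP in the gas phase, and a barrier is counted from the complex of the two partners. For the bonds, the charges are IAO charges and the bond orders are of Wiberg's kind, in the IAO basis.

Along the path, watch C5, B9 and H9. 25% into the stretch of the path in which the bonds change, the electronic energy at B3LYP-D3(BJ)/def2-SVP in the gas phase stands at 4.0 kcal/mol above the complex of the two partners; C5-B9 is 1.86 Å long (bond order 0.45), C8-H9 is 2.12 Å long (0.04), B9-H9 is 1.23 Å long (0.88).

Where does the transition state lie? The transition state lies at 36% of the stretch of the path in which the bonds change. Next, how far the bonds have gone at that point. The blind forecast that the transition state would be early holds: the three forming and breaking bonds have made 29% of their change in bond order at the transition state, on average: by that measure (under 40% early, over 60% late) it is early; where it lies on the way, in per cent of the stretch, is another measure. Bond by bond, at the transition state, C8-H9 is less advanced than C5-B9, and at the transition state, C5-B9 is further along than B9-H9.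

How high is the saddle? The calculation gives a barrier of 5.9 kcal/mol in electronic energy above the complex of the two partners at ωB97M-V/def2-TZVP//B3LYP-D3(BJ)/def2-SVP in the gas phase. The path's own barrier comes out as a barrier of 5.0 kcal/mol in electronic energy above the complex of the two partners at B3LYP-D3(BJ)/def2-SVP in the gas phase. The blind forecast of 9.0 kcal/mol for the barrier in electronic energy above the complex of the two partners at B3LYP-D3(BJ)/def2-SVP in the gas phase lies 4.0 kcal/mol over the calculated value.

Do the bonds change together or one after the other? The blind forecast that C5-B9 would change before C8-H9 along the path holds: along the path C5-B9 changes before C8-H9. For the three bonds in turn, C5-B9 reaches half of its change at 34% of the stretch of the path in which the bonds change, C8-H9 reaches half of its change at 50% of that stretch, and B9-H9 reaches half of its change at 48% of that stretch.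

Then the shape of the path. The blind forecast that the path would run in two stages does not hold: the path has a single stage.

Now look at H9 and its two neighbours, C8 and B9. 75% into the stretch of the path in which the bonds change, the electronic energy at B3LYP-D3(BJ)/def2-SVP in the gas phase stands at 19.9 kcal/mol below the complex of the two partners; C5-B9 is 1.58 Å long (bond order 0.94), C8-H9 is 1.13 Å long (0.81), B9-H9 is 1.80 Å long (0.11).

The point at 75% of that stretch is not the path's end: its energy stands 29.5 kcal/mol above the minimum at the product end of the path. The calculation finds a -49.4 kcal/mol reaction energy in electronic energy between the minima at the two ends of the path at B3LYP-D3(BJ)/def2-SVP in the gas phase.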